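The forecaster thought first of the two unlike ends of the ylide. The reaction as drawn is `CC(=O)/[CH:2]=[N+:4](\C)[CH2-:8].COC(=O)[CH:9]=[CH2:1]>>COC(=O)[C@@H:9]1[CH2:8][N:4](C)[C@@H:2](C(C)=O)[CH2:1]1`. As drawn, from left to right, this step is a 1,3-dipolar cycloaddition of an azomethine ylide to an alkene. Partner A is `[CH2-:8]/[N+:4](C)=[CH:2]/C(C)=O`, which bears C2, N4 and C8, and partner B is `[CH2:1]=[CH:9]C(=O)OC`, which bears C1 and C9.

Start with what the drawing shows. In partner A, N4 is bonded to C2, to C8 and to a methyl group, and it carries the formal positive charge. C8 is a plain methylene end with the formal negative charge, while C2 carries an acetyl group. In partner B, C9 carries the ester group and is double-bonded to the terminal carbon C1. The new bonds are C2-C1 and C8-C9, so a ring closes through C2, N4, C8, C9 and C1. The product as drawn is a five-membered ring with one nitrogen, with the acetyl group on C2 and the ester group on C9.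

The forecaster reasoned, probably mistakenly, that C8 would carry most of the negative charge and act as the nucleophilic end, which in such an ylide is usually the enolate-like carbon, here C2. It reasoned that the acetyl group would pull charge away from C2 and make that end the poorer donor, though that ranking is probably backwards. The forecaster assumed that the ester group would leave C1 as the electron-poor carbon of the alkene. The forecaster expected C8-C9 to be the shorter forming bond at the transition state because it took C8 to be the nucleophilic end. C2-C1 should be clearly longer at that point. For the barrier, the forecaster reasoned that an azomethine ylide would be a high-lying donor and acrylate a good acceptor. The acetyl group on C2 should temper the reactivity of the ylide somewhat. The forecaster concluded that a strongly exothermic ring closure would give an early transition state. Both forming bonds should be long there, and both partners should be only slightly distorted.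

Now the calculation, and energies come first under one convention: unless something else is named, barriers are counted from the separated molecules and given in electronic energy, in the gas phase, at ωB97M-V/def2-TZVP//B3LYP-D3(BJ)/def2-SVP. How high is the saddle point, which has the exo shape here? Once the partners sit in their complex, they face a barrier of 3.1 kcal/mol in electronic energy above the complex of the two partners at ωB97M-V/def2-TZVP//B3LYP-D3(BJ)/def2-SVP in the gas phase. From the separated partners, the calculation gives a barrier of -3.4 kcal/mol in electronic energy above the separated molecules at ωB97M-V/def2-TZVP//B3LYP-D3(BJ)/def2-SVP in the gas phase. The blind forecast of 11.0 kcal/mol for the barrier in electronic energy above the separated molecules at ωB97M-V/def2-TZVP//B3LYP-D3(BJ)/def2-SVP in the gas phase turned out 14.4 kcal/mol too high. The minus sign means that the saddle point lies below the separated molecules, which first bind to a complex 6.5 kcal/mol below them.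

For the step from one end to the other, the calculation has a reaction energy of -60.6 kcal/mol in electronic energy between the separate, relaxed molecules of the two sides at ωB97M-V/def2-TZVP//B3LYP-D3(BJ)/def2-SVP in the gas phase.

What does it cost the two partners to reach the saddle point? Getting into shape takes energy on both sides: the electronic distortion energy of partner A at B3LYP-D3(BJ)/def2-SVP in the gas phase, 7.9 kcal/mol, is larger than that of partner B, 5.3 kcal/mol. Once in that shape, the two partners meet with an electronic interaction energy of -19.5 kcal/mol between the two distorted partners at the transition state at B3LYP-D3(BJ)/def2-SVP in the gas phase. The frontier orbitals come next, and the calculation places the HOMO of partner A at -5.2 eV at B3LYP-D3(BJ)/def2-SVP and the HOMO of partner B at -7.6 eV at B3LYP-D3(BJ)/def2-SVP. Across the two possible pairings of filled and empty orbitals, the gap from the HOMO of partner B to the LUMO of partner A at B3LYP-D3(BJ)/def2-SVP, 6.1 eV, is larger than the gap from the HOMO of partner A to the LUMO of partner B at B3LYP-D3(BJ)/def2-SVP, 3.8 eV.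

Where do the new bonds stand at the saddle point? The optimised structure has C2-C1 at 2.27 Å at the transition state. The forecast of 2.55 Å for C2-C1 turned out 0.28 Å too long. The other forming bond comes in with C8-C9 at 2.48 Å. The forecast of 2.15 Å for C8-C9 turned out 0.33 Å too short. For scale, the finished ring has C2-C1 at 1.56 Å at the product end of the path and C8-C9 at 1.58 Å.

Lengths are one measure, and bond orders and charges are another: by bond order is meant the Wiberg bond order in the IAO basis, by charge the IAO charge, at B3LYP-D3(BJ)/def2-SVP. The saddle point has a C2-C1 bond order of 0.33 at the transition state and a C8-C9 bond order of 0.23. Two bonds already drawn in partner A and partner B carry numbers of their own, with a C1-C9 bond order of 1.54 and a C8-N4 bond order of 1.43. Charge has also moved between the two molecules: partner A has given up 0.19 e of charge at the transition state, and partner B has taken up 0.19 e of charge at the transition state.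

How far along is the reaction at this point? The path runs in one stage. C2-C1 has made 29% of its change in bond order at the transition state, and C8-C9 has made 21% of its change in bond order. The two new bonds also come with a synchronicity of 0.83 at the transition state. The two forming bonds have made 25% of their change in bond order on average at the transition state. As for the look of the saddle point, the blind forecast that the transition state would be early holds: the transition state is early.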